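Let us put the starting structure on the board: `COC(=O)[C:9]([CH2:7][C@H:6](OC)[CH:2]=[CH2:4])=[CH2:8]`. C6 carries a methoxy group and is joined to C2, the inner carbon of an alkene whose methylene end is C4. On its other side C6 is joined to C7, a methylene carbon that leads to C9. C9 carries the ester group and a double bond to the methylene carbon C8. Walking along the chain we count C4, C2, C6, C7, C9 and C8: six atoms, with a double bond at each end.

Now the reaction as drawn: `COC(=O)[C:9]([CH2:7][C@H:6](OC)[CH:2]=[CH2:4])=[CH2:8]>>COC(=O)[C:9](=[CH2:7])[CH2:8][CH2:4]/[CH:2]=[CH:6]\OC`. C4-C8 forms and C6-C7 breaks. C2-C6 rises to a double bond and C7-C9 rises to a double bond. C4-C2 drops to a single bond and C9-C8 drops to a single bond. The methoxy group ends up on an alkene carbon, and the ester group stays on C9.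

All four paths we have make and break these same bonds. They differ in name only by two words. The first word is the shape of the ring of six reacting atoms at the transition state: these atoms lie roughly as in the chair form of cyclohexane or as in its boat form. The second word is the alkene that comes out: the Z-alkene `C=C(CC/C=C\OC)C(=O)OC` or the E-alkene `C=C(CC/C=C/OC)C(=O)OC`. We therefore have a chair Z-alkene path, a boat Z-alkene path, a chair E-alkene path and a boat E-alkene path.

The forecaster reasoned that a chair would let the two allyl fragments stagger and that a boat would impose eclipsing, so both chair paths should sit below both boat paths. The forecaster expected that a pseudoequatorial methoxy group on C6 would deliver the E-alkene in the chair and give the lowest barrier of the four. The forecaster judged that the pseudoaxial methoxy group needed for the Z-alkene would place the chair Z-alkene path second. The forecaster reasoned that the boat would reverse this relation, and that the E-alkene would then need the methoxy group to lean toward the bow, but that premise is mistaken: a pseudoequatorial methoxy group gives the E-alkene in the boat as in the chair. The forecaster expected that the boat Z-alkene path would be the lower of the two boats, and that the boat E-alkene path would be the highest of all four.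

The setting, unless another is named: electronic energy, ωB97M-V/def2-TZVP//B3LYP-D3(BJ)/def2-SVP, the gas phase, with a barrier measured from the reactant at its lowest located minimum. The blind forecast that the barriers would rise in the order the chair E-alkene path, the chair Z-alkene path, the boat Z-alkene path and the boat E-alkene path does not hold: in rising order of the barrier in electronic energy above the reactant at its lowest located minimum at ωB97M-V/def2-TZVP//B3LYP-D3(BJ)/def2-SVP in the gas phase: the chair Z-alkene path, 32.1 kcal/mol; the chair E-alkene path, 33.4 kcal/mol; the boat E-alkene path, 43.5 kcal/mol, and the boat Z-alkene path, 44.3 kcal/mol, about the same.

The levels tried are split on the winner, and the verdict we give next stands at one named level. The barrier in electronic energy above the reactant at its lowest located minimum at ωB97M-V/def2-TZVP//B3LYP-D3(BJ)/def2-SVP in the gas phase of the chair Z-alkene path lies 1.3 kcal/mol below that of the chair E-alkene path, and the chair Z-alkene path is favoured over the chair E-alkene path, of the paths computed. Beside this we can set a barrier on the chair Z-alkene path of 26.0 kcal/mol in electronic energy above the reactant at its lowest located minimum at B3LYP-D3(BJ)/def2-SVP in the gas phase. Next to it stands a barrier on the chair E-alkene path of 27.8 kcal/mol in electronic energy above the reactant at its lowest located minimum at B3LYP-D3(BJ)/def2-SVP in the gas phase. Turning to the boats, the barrier in electronic energy above the reactant at its lowest located minimum at ωB97M-V/def2-TZVP//B3LYP-D3(BJ)/def2-SVP in the gas phase of the chair Z-alkene path lies 11.4 kcal/mol below that of the boat E-alkene path. In the same way, the barrier in electronic energy above the reactant at its lowest located minimum at ωB97M-V/def2-TZVP//B3LYP-D3(BJ)/def2-SVP in the gas phase of the chair Z-alkene path lies 12.2 kcal/mol below that of the boat Z-alkene path.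

Inside the transition states we need a convention: the charges are IAO charges and the bond orders are of Wiberg's kind, in the IAO basis, at B3LYP-D3(BJ)/def2-SVP. Where do these saddle points sit on the path? The transition state is central in all four paths. How far have the bonds come? The two forming and breaking bonds have made 47% of their change in bond order on average at the transition state of the chair Z-alkene path, and the two forming and breaking bonds have made 47% of their change in bond order on average at the transition state of the chair E-alkene path. For the boats, the two forming and breaking bonds have made 48% of their change in bond order on average at the transition state of the boat Z-alkene path, and the two forming and breaking bonds have made 48% of their change in bond order on average at the transition state of the boat E-alkene path. Do the two bonds keep pace with each other? In rising order of the synchronicity at the transition state: the boat E-alkene path, 0.75, and the boat Z-alkene path, 0.77, and the chair E-alkene path, 0.77, about the same; the chair Z-alkene path, 0.98. Looking at each bond, C4-C8 is further along than C6-C7 at the transition state of the chair E-alkene path. At the transition state of the boat E-alkene path, C4-C8 is less advanced than C6-C7.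

Now the charge on C8, the methylene end of the alkene that carries the ester group. At the chair saddle points we read C8 with a charge of -0.24 e at the transition state of the chair Z-alkene path and C8 with a charge of -0.23 e at the transition state of the chair E-alkene path. At the boat saddle points we read C8 with a charge of -0.26 e at the transition state of the boat Z-alkene path and C8 with a charge of -0.27 e at the transition state of the boat E-alkene path. Does the charge on C8 go along with the barrier here?

Among the four paths, in every pair that differs in both, the lower barrier in electronic energy above the reactant at its lowest located minimum at ωB97M-V/def2-TZVP//B3LYP-D3(BJ)/def2-SVP in the gas phase goes with the less negative charge on C8 at the transition state; in two further pairs the barrier differs though that charge does not.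

Now the reaction energies. In rising order of the reaction energy in electronic energy between the reactant and the product, each at its lowest located minimum at ωB97M-V/def2-TZVP//B3LYP-D3(BJ)/def2-SVP in the gas phase: the chair Z-alkene path, -4.7 kcal/mol; the boat E-alkene path, -2.5 kcal/mol, and the chair E-alkene path, -2.5 kcal/mol, about the same; the boat Z-alkene path, -1.1 kcal/mol. Does the reaction energy go along with the barrier here?

Among the four paths, in every pair that differs in both, the lower barrier in electronic energy above the reactant at its lowest located minimum at ωB97M-V/def2-TZVP//B3LYP-D3(BJ)/def2-SVP in the gas phase goes with the lower reaction energy between the reactant and the product, each at its lowest located minimum; in one further pair the barrier differs though the reaction energy does not.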